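On seeing the two structures, the forecaster thought at once of methyl groups. The drawing in question is `C[C:6](C)=[N+:9]=[N-:7].C[C:4](C)=[CH:1]CC#N>>C[C:6]1(C)[N:9]=[N:7][C@@H:1](CC#N)[C:4]1(C)C`. The step drawn here, read from left to right, is a 1,3-dipolar cycloaddition of a diazo compound to an alkene. Partner A is `C[C:6](C)=[N+:9]=[N-:7]`, which bears C6, N7 and N9, and partner B is `C[C:4](C)=[CH:1]CC#N`, which bears C1 and C4.

What can be read off the drawing alone? C6 carries two methyl groups, and C4 carries two methyl groups as well. Two bonds form, C6-C4 and N7-C1, and the drawn product is a five-membered ring. C4-C1 drops to a single bond, and C6-N9 drops to a single bond too. N7 bears no substituent, while C1 bears one hydrogen and the cyanomethyl chain.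

What should those four methyl groups do to the new bond between C6 and C4? The forecaster reasoned that they would resist close approach. It expected C6-C4 to stay long until the ring was nearly committed. The forecaster expected N7-C1 to be the shorter of the two forming bonds at the saddle point, with less standing in its way.

How high should the climb be? The forecaster judged that the methyl groups would push the barrier clearly above that of a simple diazo compound meeting a bare alkene.

And what should the saddle point look like? The forecaster concluded that the transition state should be central. It reasoned that the step should release a great deal of energy while both bonds would remain far from their final lengths.

What has to be known first is what kind of point the calculation has actually located. The optimised structure is a saddle point with a single imaginary frequency of 436i cm-1, and the path has a single stage.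

Next, the two distances that were in question. The optimised structure has C6-C4 measuring 2.33 Å at the transition state. The forecast of 2.45 Å for C6-C4 was 0.12 Å too long, which counts as a hit. The second forming bond appears as N7-C1 measuring 2.19 Å. The forecast of 2.15 Å for N7-C1 was 0.04 Å too short, which counts as a hit. For scale, the finished ring has C6-C4 measuring 1.58 Å at the product end of the path and N7-C1 measuring 1.48 Å. How is the motion across the saddle point shared out? C6-C4 makes up 57% of the stretching of the two forming bonds in the imaginary mode, and N7-C1 makes up 42% of the stretching of the two forming bonds in the imaginary mode.

Energies can come in only once the terms of counting are clear: unless something else is named, barriers are counted from the separated molecules and given in electronic energy, in the gas phase, at ωB97M-V/def2-TZVP//B3LYP-D3(BJ)/def2-SVP. The end points of the step come before the saddle point, with a -41.6 kcal/mol reaction energy between the separate, relaxed molecules of the two sides, in electronic energy at ωB97M-V/def2-TZVP//B3LYP-D3(BJ)/def2-SVP in the gas phase.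

What does each partner pay to reach its saddle-point shape, and what comes back from their contact? The 19.8 kcal/mol of electronic energy to distort partner A, the 13.2 kcal/mol of electronic energy to distort partner B and the electronic interaction energy of -22.4 kcal/mol between them add up to the barrier of 10.6 kcal/mol in electronic energy above the separated molecules at B3LYP-D3(BJ)/def2-SVP in the gas phase.

What does a surrounding medium do to the climb? The barrier, counted from the separated molecules, rises by 2.0 kcal/mol on the way from the gas phase into the SMD (solvation model based on density) continuum model of toluene, at B3LYP-D3(BJ)/def2-SVP, in electronic energy. The barrier, counted from the separated molecules, rises by 2.6 kcal/mol on the way from the gas phase into the SMD (solvation model based on density) continuum model of acetonitrile, at B3LYP-D3(BJ)/def2-SVP, in electronic energy.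

Does the height depend on the method chosen for the energy? With the saddle point and the minima on both sides kept as optimised at B3LYP-D3(BJ)/def2-SVP, the barrier in electronic energy above the separated molecules in the gas phase comes to 10.6 kcal/mol at B3LYP-D3(BJ)/def2-SVP, 9.9 kcal/mol at B3LYP-D3(BJ)/6-31G(d), 11.9 kcal/mol at M06-2X/6-31G(d), 14.4 kcal/mol at ωB97X-D/6-311+G(d,p) and 14.6 kcal/mol at ωB97M-V/def2-TZVP. The blind forecast of 23.0 kcal/mol for the barrier in electronic energy above the separated molecules at ωB97M-V/def2-TZVP//B3LYP-D3(BJ)/def2-SVP in the gas phase was 8.4 kcal/mol too high.

That leaves the look of the saddle point, and for that a measure of bonding is needed: by bond order is meant the Wiberg bond order in the IAO basis, by charge the IAO charge, at B3LYP-D3(BJ)/def2-SVP. The forming bonds stand as C6-C4 with a bond order of 0.34 at the transition state and N7-C1 with a bond order of 0.33. Among the bonds of the two partners, the same structure has C6-N9 with a bond order of 1.23, C4-C1 with a bond order of 1.49 and N9-N7 with a bond order of 2.26.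

Has charge moved from one partner to the other by this point? Partner A has given up 0.10 e of charge at the transition state, and partner B has taken up 0.10 e of charge at the transition state.

How much of the road to the product has each forming bond covered? C6-C4 has covered 36% of the way to its product bond order at the transition state, and N7-C1 has covered 33% of the way to its product bond order. On average the two forming bonds stand at 35% of their change in bond order, with a synchronicity of 0.96 at the transition state. The blind forecast that the transition state would be central does not hold: the saddle point is early.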